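In the reactant `C[C@@H:6](c1c(F)c(F)c(F)c(F)c1F)[c:5]1[n:4][o:7][c:9](=O)[o:3]1`, C6 bears a methyl group, one hydrogen and a phenyl ring carrying five fluorine atoms, and its remaining bond runs to C5 of a heterocycle. The product side holds `C[C@@H:6](c1c(F)c(F)c(F)c(F)c1F)[N:4]=[C:5]=[O:3]` and `O=[C:9]=[O:7]`. As drawn, from left to right, this step is a loss of carbon dioxide from a dioxazolone to an isocyanate (the Lossen type).

The heterocycle is a five-membered ring of two carbons, one nitrogen and two oxygens. From C5 the ring runs through N4, O7, C9 and O3, and O3 is bonded back to C5. C9 carries an exocyclic carbonyl oxygen, which bears no label, and C5 carries C6 as its one substituent. N4, O7 and O3 carry no substituent. C6 is a stereocentre, drawn with a defined configuration. The carbon of the fluorinated phenyl ring that is bonded to C6 stands between two carbons that each bear fluorine. No formal charge is drawn on any atom of the three molecules.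

The isocyanate contains C6 with its groups, N4, C5 and O3; the carbon dioxide contains C9, O7 and the carbonyl oxygen. On the product side, C6-N4 forms. C6 passes from C5 to N4. Three bonds are gone: C6-C5 breaks, N4-O7 breaks and C9-O3 breaks. C5-O3 rises to a double bond in the isocyanate, and O7-C9 rises to a double bond in the carbon dioxide.

The comparison is of electronic energies in the gas phase; a reaction energy is the difference between the separate, relaxed molecules of the two sides; both levels are run on one set of geometries, from B3LYP-D3(BJ)/def2-SVP. This step's reaction energy is -40.4 kcal/mol at B3LYP-D3(BJ)/def2-SVP and -44.9 kcal/mol at B3LYP-D3(BJ)/def2-TZVP, a shift of -4.5 kcal/mol. Over 256 counted steps of this class, the median shift is -3.9 kcal/mol and eight of ten fall between -4.5 kcal/mol and -3.5 kcal/mol; this step is among those counted and lies at the lower end of that span. As to a further step of the class, its reaction energy at B3LYP-D3(BJ)/def2-SVP less 3.9 kcal/mol stands for the one at B3LYP-D3(BJ)/def2-TZVP, allowing 0.6 kcal/mol, as far as that span reaches from the median; the margin is on the shift between the two levels alone, not on how accurate either level is. This step by the rule: -40.4 kcal/mol less 3.9 kcal/mol comes to -44.3 kcal/mol; at B3LYP-D3(BJ)/def2-TZVP the calculation gives -44.9 kcal/mol, a gap of 0.6 kcal/mol, inside the margin.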